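`CC[C:7](/[CH:5]=[N:1]/c1ccccc1OC)=[N+:3]=[N-:6]`

What happens to the barrier of this ring closure when the group on N1 is changed from 2-methoxyphenyl to dimethoxymethyl?

Good question, so let us take it slowly and begin with the drawings. The 2-methoxyphenyl member reacts as `CC[C:7](/[CH:5]=[N:1]/c1ccccc1OC)=[N+:3]=[N-:6]>>CC[c:7]1[cH:5][n:1](-c2ccccc2OC)[n:6][n:3]1`, and the dimethoxymethyl member reacts as `CC[C:7](/[CH:5]=[N:1]/C(OC)OC)=[N+:3]=[N-:6]>>CC[c:7]1[cH:5][n:1](C(OC)OC)[n:6][n:3]1`. In both, N1 is bonded to C5 by a double bond, and C5 is joined to C7, the diazo carbon that carries the ethyl group. N6 is the terminal nitrogen of the diazo group. The bond that forms is N1-N6, and the product is a triazole. The group that varies stands directly on N1, one of the two atoms of the new bond. Nothing else differs between the two molecules.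

Now consider what a forecaster made of these structures before seeing any energy. The forecaster reasoned that N1 would have to donate its lone pair toward N6. It expected the 2-methoxyphenyl ring to conjugate with the imine and stabilize the open reactant. That conjugation would be lost when the ring twisted at the transition state. The dimethoxymethyl group was expected to offer no pi system to N1, leaving the lone pair more available. The forecaster concluded that the dimethoxymethyl member would have the lower barrier, and it guessed the size of the gap.

Unless something else is named, barriers are counted from the minimum at the reactant end of the path and given in electronic energy, in the gas phase, at ωB97M-V/def2-TZVP//B3LYP-D3(BJ)/def2-SVP. As to the two barriers, the blind forecast that the dimethoxymethyl member would have the lower barrier does not hold: the barrier in electronic energy above the minimum at the reactant end of the path at ωB97M-V/def2-TZVP//B3LYP-D3(BJ)/def2-SVP in the gas phase for the 2-methoxyphenyl member, 7.6 kcal/mol, is lower than that for the dimethoxymethyl member, 9.2 kcal/mol. The blind forecast of 2.0 kcal/mol for the gap by which the dimethoxymethyl member would lie below the other, both barriers taken in electronic energy above the minimum at the reactant end of the path at ωB97M-V/def2-TZVP//B3LYP-D3(BJ)/def2-SVP in the gas phase, came out 3.6 kcal/mol too large. Put as one difference, the barrier in electronic energy above the minimum at the reactant end of the path at ωB97M-V/def2-TZVP//B3LYP-D3(BJ)/def2-SVP in the gas phase of the 2-methoxyphenyl member lies 1.6 kcal/mol below that of the dimethoxymethyl member.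

Next we turn to the transition states themselves. By bond order is meant the Wiberg bond order in the IAO basis, by charge the IAO charge, at B3LYP-D3(BJ)/def2-SVP. For the place on the path, the transition state is early in both members. Take the new bond one atom at a time, beginning with the atom that carries the varied group. At N1, the charge on N1 at the transition state of the dimethoxymethyl member, -0.30 e, is more negative than that at the transition state of the 2-methoxyphenyl member, -0.27 e. At the other end of the new bond, the charge on N6 at the transition state of the dimethoxymethyl member, -0.04 e, and that at the transition state of the 2-methoxyphenyl member, -0.06 e, are about the same.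

Then look at where the step ends, with the triazole in each case. For the two products, the reaction energy in electronic energy between the minima at the two ends of the path at ωB97M-V/def2-TZVP//B3LYP-D3(BJ)/def2-SVP in the gas phase for the 2-methoxyphenyl member, -27.3 kcal/mol, is lower than that for the dimethoxymethyl member, -25.5 kcal/mol.

One last pair of numbers remains for the barriers. The 2-methoxyphenyl member shows a barrier for the 2-methoxyphenyl member of 5.5 kcal/mol in electronic energy above the minimum at the reactant end of the path at B3LYP-D3(BJ)/def2-SVP in the gas phase. The dimethoxymethyl member shows a barrier for the dimethoxymethyl member of 7.6 kcal/mol in electronic energy above the minimum at the reactant end of the path at B3LYP-D3(BJ)/def2-SVP in the gas phase.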